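Question: which bonds change in `CC(=O)[C:4]#[N+:6][S-:2].CO[C@H](C)[CH:8]=[O:9]>>CO[C@H](C)[C@H:8]1[C:4](C(C)=O)=[N:6][S:2][O:9]1`, how high is its barrier in two kinds of calculation, and what does that say for a next step of its class?

The step drawn here, read from left to right, is a 1,3-dipolar cycloaddition of a nitrile sulfide to a carbonyl group. This way round is one of two ways in which these two partners could add; calculation alone does not settle which way such partners take in an experiment.

Two bonds have to be made, C4-C8 and S2-O9. Beside them, C4-N6 goes from a triple to a double bond, and C8-O9 drops to a single bond. In the nitrile sulfide, N6 stands between C4 and S2; N6 carries the positive formal charge and S2 the negative one. C4 also bears an acetyl group. The other partner is an aldehyde: C8 is double-bonded to O9 and bears one hydrogen and a stereogenic carbon, which carries a methoxy group, a methyl group and a hydrogen. The product has no formal charges and holds a new five-membered ring of two carbons, one nitrogen, one sulfur and one oxygen. In that ring, S2 links N6 to O9, and C8 is a new stereocentre as drawn.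

Both barriers are electronic energies in the gas phase, counted from the separated molecules, on geometries from B3LYP-D3(BJ)/def2-SVP. The barrier of this step: 15.8 kcal/mol at B3LYP/def2-SVP; 6.0 kcal/mol at B3LYP-D3(BJ)/def2-SVP; the move, -9.8 kcal/mol. In its class the 52 steps computed alike have a median move of -7.7 kcal/mol; the middle eight tenths reach from -9.1 kcal/mol to -6.0 kcal/mol: this step lies under the lower end of that span. The class's median added to the barrier at B3LYP/def2-SVP estimates the barrier at B3LYP-D3(BJ)/def2-SVP for a next step computed alike, 1.7 kcal/mol being the allowance: of the steps counted, eight of ten or more bear that out. With no median added, this step's two barriers, 15.8 kcal/mol and 6.0 kcal/mol, are 9.8 kcal/mol apart; the sum with the median, 8.1 kcal/mol, is 2.1 kcal/mol off, outside the allowance. This step does not belong to the 52 steps counted.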